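In `CC(C)[C:2]1=[CH:4][CH:8]=[CH:3][S:6][C:9]1(C)C`, the saturated ring carbon C9 carries two methyl groups and is bonded to S6. Next to it stands C2, which carries an isopropyl group. On the other side of sulfur, C3 carries one hydrogen. The step as drawn is `CC(C)[C:2]1=[CH:4][CH:8]=[CH:3][S:6][C:9]1(C)C>>CC(C)[C:2](/[CH:4]=[CH:8]\[CH:3]=[S:6])=[C:9](C)C`.

As drawn, from left to right, this step is a six-electron ring opening of a 2H-thiopyran, in which the bond from sulfur to the saturated ring carbon breaks, to an open-chain thiocarbonyl compound with a cis middle double bond.

Which bonds change in the drawing? S6-C9 breaks. S6-C3 rises to a double bond, and so do C9-C2 and C4-C8. C2-C4 drops to a single bond, and so does C8-C3.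

What should the opening cost? The forecaster reasoned that the carbon-sulfur double bond of the open form would be weak, with poor overlap between the carbon and sulfur orbitals. It expected the open chain to lie uphill of the ring. The forecaster thought the tetrasubstituted C9-C2 alkene would repay part of that cost. It thought the groups around that alkene would weigh on the product.

How high should the saddle point stand? The forecaster reasoned that the allowed six-electron path and the long and polarizable S6-C9 bond would ease the opening. It thought the methyl groups on C9 and the isopropyl group on C2 would hinder the transition state and, mistakenly, that the forming thiocarbonyl group would accept electron density poorly, when such a group is in fact a good π acceptor.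

The energies can now answer. What follows is electronic energy at ωB97M-V/def2-TZVP on geometries from B3LYP-D3(BJ)/def2-SVP in the gas phase wherever nothing else is named, with each barrier counted from the reactant at its lowest located minimum. Counted this way, the opening faces a barrier in electronic energy above the reactant at its lowest located minimum at ωB97M-V/def2-TZVP//B3LYP-D3(BJ)/def2-SVP in the gas phase that comes to 30.9 kcal/mol. On the height of this saddle point, the blind forecast of 27.0 kcal/mol for the barrier in electronic energy above the reactant at its lowest located minimum at ωB97M-V/def2-TZVP//B3LYP-D3(BJ)/def2-SVP in the gas phase lies 3.9 kcal/mol under the calculated value.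

Does the count change with its starting point? The path has a minimum at its reactant end, and that starting point carries a barrier in electronic energy above the minimum at the reactant end of the path at ωB97M-V/def2-TZVP//B3LYP-D3(BJ)/def2-SVP in the gas phase that comes to 30.8 kcal/mol.

What do other levels give for the same structures? On the geometries optimised at B3LYP-D3(BJ)/def2-SVP, the saddle point's and those of the minima on both sides, the barrier in electronic energy above the reactant at its lowest located minimum in the gas phase comes to 22.6 kcal/mol at B3LYP-D3(BJ)/def2-SVP, 22.9 kcal/mol at B3LYP-D3(BJ)/def2-TZVP, 28.7 kcal/mol at M06-2X/6-31G(d), 29.4 kcal/mol at M06-2X/def2-TZVP and 30.9 kcal/mol at ωB97M-V/def2-TZVP. Each can be set against the level of the geometries. First, going from B3LYP-D3(BJ)/def2-SVP to B3LYP-D3(BJ)/def2-TZVP//B3LYP-D3(BJ)/def2-SVP, in electronic energy in the gas phase, moves the barrier, counted from the reactant at its lowest located minimum, by 0.3 kcal/mol, which counts as about the same. Next in line, going from B3LYP-D3(BJ)/def2-SVP to M06-2X/6-31G(d)//B3LYP-D3(BJ)/def2-SVP, in electronic energy in the gas phase, raises the barrier, counted from the reactant at its lowest located minimum, by 6.1 kcal/mol. Then, going from B3LYP-D3(BJ)/def2-SVP to M06-2X/def2-TZVP//B3LYP-D3(BJ)/def2-SVP, in electronic energy in the gas phase, raises the barrier, counted from the reactant at its lowest located minimum, by 6.8 kcal/mol.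

Where does the step lead? The path ends with a reaction energy of 24.1 kcal/mol in electronic energy between the minima at the two ends of the path at ωB97M-V/def2-TZVP//B3LYP-D3(BJ)/def2-SVP in the gas phase. The geometry's own level gives a reaction energy of 18.5 kcal/mol in electronic energy between the minima at the two ends of the path at B3LYP-D3(BJ)/def2-SVP in the gas phase. The separate molecules show a reaction energy of 19.2 kcal/mol in electronic energy between the separate, relaxed molecules of the two sides at ωB97M-V/def2-TZVP//B3LYP-D3(BJ)/def2-SVP in the gas phase. The blind forecast of 7.0 kcal/mol for the reaction energy in electronic energy between the separate, relaxed molecules of the two sides at ωB97M-V/def2-TZVP//B3LYP-D3(BJ)/def2-SVP in the gas phase lies 12.2 kcal/mol under the calculated value.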